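The bonds to be made and broken are read off the labelled reaction `CC[SiH2:5][N:3](C)[C:2](C)=[O:4]>>CC[SiH2:5][O:4]/[C:2](C)=[N:3]/C`: Si5-O4 forms and Si5-N3 breaks. As drawn, from left to right, this step is a 1,3-shift of a silyl group from nitrogen to oxygen. The reactant is a neutral, open-chain acetamide whose nitrogen carries a methyl group and an ethylsilyl group. Its reacting atoms make up an unbranched chain of four: Si5, N3, C2 and O4. Si5 is a silicon atom with four single bonds: one to N3, one to the methylene carbon of an ethyl group, and two to hydrogen. N3 has three single bonds, to Si5, to C2 and to a methyl group, and it bears no hydrogen. C2 is the carbonyl carbon: it is bonded to N3, bears a methyl group and is doubly bonded to O4. O4 is terminal in the reactant, bonded to C2 alone. No atom in either drawn structure carries a formal charge, and reactant and product are isomers. The ethyl group and the two hydrogens on silicon, the methyl group on N3 and the methyl group on C2 lie outside the bonds that change. The product is a silyl imidate. Its new Si5-O4 bond makes O4 a two-coordinate oxygen between Si5 and C2, C2-O4 drops to a single bond, and N3-C2 rises to a double bond. N3 now bears C2 and its methyl group alone, and as drawn O4 and that methyl group stand on opposite sides of the new double bond. Barriers from the reactant at its lowest located minimum, in electronic energy, in the gas phase, on geometries optimised at B3LYP-D3(BJ)/def2-SVP. The barrier of this step: 15.8 kcal/mol at B3LYP-D3(BJ)/def2-SVP; 13.5 kcal/mol at ωB97M-V/def2-TZVP; the move, -2.3 kcal/mol. Over 77 steps of the class, computed alike, that change has a median of -2.1 kcal/mol; its middle eight tenths run from -3.8 kcal/mol to -1.5 kcal/mol: this step lies inside that span. A next step of this class computed alike: its barrier at B3LYP-D3(BJ)/def2-SVP plus the class's median, give or take 1.7 kcal/mol, is what to expect at ωB97M-V/def2-TZVP: it held in eight of ten or more of these steps. This step's own sum, 13.7 kcal/mol, misses its barrier at ωB97M-V/def2-TZVP by 0.2 kcal/mol: within the allowance.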